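`C/[N+:5]([CH2-:2])=[CH:7]/C#N.CS(=O)(=O)/[CH:4]=[CH:3]/C>>CS(=O)(=O)[C@H:4]1[C@@H:7](C#N)[N:5](C)[CH2:2][C@@H:3]1C`

`C/[N+:5]([CH2-:2])=[CH:7]/C#N.C/[CH:3]=[CH:4]/C=O>>C[N:5]1[CH2:2][C@@H:3](C)[C@H:4](C=O)[C@@H:7]1C#N`

Taken from left to right as drawn, the one reaction is a 1,3-dipolar cycloaddition of an azomethine ylide to an alkene and so is the other.

One group on C4 separates the methylsulfonyl member from the formyl member: the one carries a methylsulfonyl group, bonded through sulfur, and the other a formyl group, bonded through its carbonyl carbon. On the left-hand side of each reaction stand two molecules. One is the azomethine ylide, common to both: a negatively charged methylene end, C2, on the positively charged nitrogen N5, which bears a methyl group and is double-bonded to C7, the carbon with the cyano group. The other is an alkene with the double bond C4-C3, a methyl group on C3 and the varied group on C4. On the right-hand side of each stands one molecule, a five-membered ring. The ring runs N5, C2, C3, C4, C7. It has two bonds that the left-hand side lacks: C7-C4 and C2-C3. C4-C3 drops to a single bond, and the carbon-nitrogen double bond of the ylide and the formal charges are gone. The varied group stands directly on C4, an atom whose bonds change, on both sides: on the left at the end of the double bond, on the right on the ring, at one end of the new bond C7-C4.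

Only the level changes; the reaction energies stay electronic and in the gas phase; structures are not part of the comparison: reactants and products are those optimised at B3LYP-D3(BJ)/def2-SVP for both levels; lower means further towards the negative; at 1.0 kcal/mol or less apart, two reaction energies are too close to call; either member's reaction energy is a difference between the separate, relaxed molecules of the two sides: right-hand side less left-hand side.

The reaction energies at M06-2X/def2-TZVP are -57.9 kcal/mol (the methylsulfonyl member) and -53.3 kcal/mol (the formyl member); the two differ by 4.6 kcal/mol, with the methylsulfonyl member the lower.

At ωB97M-V/def2-TZVP, -62.4 kcal/mol is computed as the reaction energy of the methylsulfonyl member, -57.8 kcal/mol as that of the formyl member; the two differ by 4.6 kcal/mol, with the methylsulfonyl member the lower.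

The difference, the formyl member's reaction energy less the methylsulfonyl member's, is itself a reaction energy: that of a formal exchange, the formyl member's reaction run forwards and the methylsulfonyl member's run backwards.

From M06-2X/def2-TZVP to ωB97M-V/def2-TZVP, -4.5 kcal/mol is the shift of the methylsulfonyl member's reaction energy and -4.5 kcal/mol that of the formyl member's; the difference is +4.6 kcal/mol both times: unchanged to the tenth.

From 354 reactions of this class 381 pairs were formed and counted: the median shift of a reaction energy is 4.5 kcal/mol in size, the median change of a difference 0.3 kcal/mol; eight in ten differences change by 0.7 kcal/mol or less; for the 293 pairs that can be ranked at M06-2X/def2-TZVP, the ranking at ωB97M-V/def2-TZVP is the same in 272, reversed in none and too close to call in 21; that count includes this pair.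

For a pair of the class that was not counted, the difference at M06-2X/def2-TZVP is kept as the estimate at ωB97M-V/def2-TZVP, with 0.7 kcal/mol either way covering eight cases out of ten; the ranking is kept in 272 of 293 ranked pairs; single reaction energies are shifted at least twice as much, 4.5 kcal/mol against 0.3 kcal/mol in the median; the accuracy of either level is not what these counts test.

In this pair the difference is the same to the tenth at both settings, within the rule's 0.7 kcal/mol; the ranking is the same both times: the methylsulfonyl member lies lower at M06-2X/def2-TZVP and at ωB97M-V/def2-TZVP.

How often such an estimate holds was counted on some computed cases of the class; for further cases it may hold less often.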